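`[H]/N=[CH:4]\[CH:2]=O.C/[CH:3]=[CH:9]\N`

Four carbon atoms make up the ring in which everything happens here: C2, C4, C3 and C9. Two of them, C2 and C4, come from the first molecule, `[H]/N=[CH:4]\[CH:2]=O`, where C2 is the aldehyde carbon and C4 is the imine carbon, and the two are joined by a single bond. The other two, C3 and C9, belong to the second molecule, `C/[CH:3]=[CH:9]\N`, where C3 carries the methyl group, C9 carries the amino group, and a double bond links them.

The product is `[H]/N=[CH:4]\[C@@H:3](C)[C@@H:9](N)[CH:2]=O`. Reading it against the starting materials shows what has to happen. C9-C2 forms, which puts the aldehyde group on the carbon with the amino group. C3-C4 forms, which puts the imine group on the carbon with the methyl group. C2-C4 breaks, and the aldehyde and imine carbons part company. C9-C3 drops to a single bond. In effect the alkene has been slipped in between the two halves of the first molecule, and the reacting atoms form a ring of four at the transition state.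

That leaves several open questions. Do the bonds change in one go, or one after the other? Which of them moves at the front? Where on the path does the transition state lie? And how high is the barrier?

Two conventions are needed for what comes next. For the bonds, the bond orders are of Wiberg's kind, in the IAO basis and the charges are IAO charges. For the energies, energies are given in electronic energy at B3LYP-D3(BJ)/def2-SVP in the gas phase, unless something else is named, and a barrier is counted from the complex of the two partners.

The place to start looking is the reactant end of the path, with an eye on the two gaps that have to close and on the single bond that has to open. In the calculation, 4% into the stretch of the path in which the bonds change, the electronic energy at B3LYP-D3(BJ)/def2-SVP in the gas phase stands at 22.2 kcal/mol above the complex of the two partners; C9-C2 is 2.24 Å long (bond order 0.11), C3-C4 is 2.49 Å long (0.04), C2-C4 is 1.50 Å long (0.97).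

As for the overall shape, the path runs in one stage. On the sequence of the two new bonds, along the path C3-C4 lags behind C9-C2. The bond that opens can be set against the same partner, and along the path C2-C4 lags behind C9-C2.

Next comes the top of the path. As to its position, the transition state lies at 47% of the stretch of the path in which the bonds change. The computed cost of reaching it is a 66.6 kcal/mol barrier in electronic energy above the complex of the two partners at B3LYP-D3(BJ)/def2-SVP in the gas phase. A second energy on the same geometries gives a 67.2 kcal/mol barrier in electronic energy above the complex of the two partners at ωB97M-V/def2-TZVP//B3LYP-D3(BJ)/def2-SVP in the gas phase.

What remains is the product end, where the thing to check is the same three distances among the four ring carbons, now with the aldehyde carbon attached to its new neighbour. Here 98% into the stretch of the path in which the bonds change, the electronic energy at B3LYP-D3(BJ)/def2-SVP in the gas phase stands at 13.8 kcal/mol above the complex of the two partners; C9-C2 is 1.51 Å long (bond order 0.96), C3-C4 is 1.72 Å long (0.88), C2-C4 is 2.29 Å long (0.06).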